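In `Fc1cc(F)cc([C:5](/[CH:3]=[CH:8]\[CH3:7])=[O:1])c1>>Fc1cc(F)cc(/[C:5](=[CH:3]/[CH:8]=[CH2:7])[OH:1])c1` I have two bonds to settle. H7-O1 forms and H7-C7 breaks. I write that down and commit to it. H7 leaves C7, the methyl carbon on C8, and lands on O1, the carbonyl oxygen on C5. As drawn, from left to right, this step is a [1,5] sigmatropic shift of hydrogen from a methyl group, cis to the carbonyl group, to the oxygen of an enone or enal, giving a dienol.

The rest I read off the drawing. C7-C8 rises to a double bond. C8-C3 drops to a single bond. C3-C5 rises to a double bond. C5-O1 drops to a single bond. C5 carries the benzene ring with its two fluorines on both sides of the arrow.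

Now for the energies. I fix the geometries: the saddle point and the minima on both sides were optimised at B3LYP-D3(BJ)/def2-SVP, in the gas phase. Every other level is a single point on those same geometries. Two questions stand open. How high is the barrier at each level? And what reaction energy does each level give? What follows is electronic energy at B3LYP-D3(BJ)/def2-SVP in the gas phase, with each barrier counted from the reactant at its lowest located minimum, wherever nothing else is named.

I take the shifts ahead of the barriers. I begin with the dispersion term. At B3LYP-D3(BJ)/def2-SVP, in electronic energy, the D3(BJ) dispersion term moves the barrier, counted from the reactant at its lowest located minimum, by 0.5 kcal/mol: the two values count as about the same. Now I keep the dispersion-corrected functional and change the basis set. With B3LYP-D3(BJ)/def2-SVP as the reference, B3LYP-D3(BJ)/6-31G(d)//B3LYP-D3(BJ)/def2-SVP gives a barrier, counted from the reactant at its lowest located minimum, that is 3.7 kcal/mol higher, in electronic energy in the gas phase. Next I turn to a second functional, with two basis sets. With B3LYP-D3(BJ)/def2-SVP as the reference, M06-2X/6-311+G(d,p)//B3LYP-D3(BJ)/def2-SVP gives a barrier, counted from the reactant at its lowest located minimum, that is 2.5 kcal/mol higher, in electronic energy in the gas phase. I stay with it for its other basis set. With B3LYP-D3(BJ)/def2-SVP as the reference, M06-2X/def2-TZVP//B3LYP-D3(BJ)/def2-SVP gives a barrier, counted from the reactant at its lowest located minimum, that is 2.1 kcal/mol higher, in electronic energy in the gas phase. One functional remains. With B3LYP-D3(BJ)/def2-SVP as the reference, ωB97M-V/def2-TZVP//B3LYP-D3(BJ)/def2-SVP gives a barrier, counted from the reactant at its lowest located minimum, that is 3.0 kcal/mol higher, in electronic energy in the gas phase.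

With the shifts written down, I turn to the barriers themselves, in the same order of levels. On the geometries optimised at B3LYP-D3(BJ)/def2-SVP, the saddle point's and those of the minima on both sides, the barrier in electronic energy above the reactant at its lowest located minimum in the gas phase comes to 27.3 kcal/mol at B3LYP-D3(BJ)/def2-SVP, 27.8 kcal/mol at B3LYP/def2-SVP, 31.0 kcal/mol at B3LYP-D3(BJ)/6-31G(d), 29.8 kcal/mol at M06-2X/6-311+G(d,p), 29.4 kcal/mol at M06-2X/def2-TZVP and 30.3 kcal/mol at ωB97M-V/def2-TZVP.

Now the two ends of the path, the enone and the dienol. I go through the levels once more. The step carries a reaction energy of 9.3 kcal/mol in electronic energy between the reactant and the product, each at its lowest located minimum at B3LYP-D3(BJ)/def2-SVP in the gas phase. Then comes a reaction energy of 9.3 kcal/mol in electronic energy between the reactant and the product, each at its lowest located minimum at B3LYP/def2-SVP//B3LYP-D3(BJ)/def2-SVP in the gas phase. Next I note a reaction energy of 14.0 kcal/mol in electronic energy between the reactant and the product, each at its lowest located minimum at B3LYP-D3(BJ)/6-31G(d)//B3LYP-D3(BJ)/def2-SVP in the gas phase. The second functional gives a reaction energy of 7.2 kcal/mol in electronic energy between the reactant and the product, each at its lowest located minimum at M06-2X/6-311+G(d,p)//B3LYP-D3(BJ)/def2-SVP in the gas phase. Its other basis set gives a reaction energy of 6.6 kcal/mol in electronic energy between the reactant and the product, each at its lowest located minimum at M06-2X/def2-TZVP//B3LYP-D3(BJ)/def2-SVP in the gas phase. I close the list with a reaction energy of 9.3 kcal/mol in electronic energy between the reactant and the product, each at its lowest located minimum at ωB97M-V/def2-TZVP//B3LYP-D3(BJ)/def2-SVP in the gas phase.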